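How far does the barrier of this ring opening move between two kinds of calculation, and what should I allow for on a next step like it?

Start from the drawing, `C=C1[CH-:8][C@H:1](N)[N+:6]1=C>>C=C(/[CH:8]=[CH:1]/N)[N:6]=C`, and read off the groups at the reacting atoms: C1 is a stereocentre bearing an amino group and one hydrogen, C8 bears one hydrogen and a negative formal charge, and N6 bears a positive formal charge and a double bond to a methylene end. The class of this step gathers steps that start from one molecule, drawn from a public data set and recomputed alike, in each of which, as here, a carbon-nitrogen bond breaks and a carbon-carbon single bond becomes a double bond. Membership goes by the changing bonds and by which of them share an atom, not by what else the molecule bears; the largest member has 10 non-hydrogen atoms.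

The reactant is a four-membered ring of one nitrogen and three carbons, drawn with two opposite formal charges that cancel. C1 is joined to both C8 and N6, and these two are each joined to the fourth ring atom, an unlabelled carbon bearing a second methylene end. In this step C1-N6 breaks and the ring opens, while C8-C1 rises to a double bond. In the product, `C=[N:6]C(=C)/[CH:8]=[CH:1]/N`, an open chain, the new double bond is drawn trans, C1 bears the amino group at the end of the chain, and C8 is neutral, as is N6, now bonded to two carbons.

On geometries from B3LYP-D3(BJ)/def2-SVP throughout: electronic energies in the gas phase, with barriers from the minimum at the reactant end of the path. Between M06-2X/def2-TZVP and ωB97M-V/def2-TZVP this step's barrier moves by -0.5 kcal/mol: from 2.2 kcal/mol to 1.7 kcal/mol. The 87 steps of its class computed alike show -0.9 kcal/mol in the median for that change, eight of ten between -1.5 kcal/mol and -0.3 kcal/mol: this step lies inside that span. Take the barrier at M06-2X/def2-TZVP of a next step computed alike and add the median of its class; the barrier at ωB97M-V/def2-TZVP should lie within 0.6 kcal/mol of that: in the class itself that held for eight of ten or more of the steps. This step itself: 2.2 kcal/mol at M06-2X/def2-TZVP against 1.7 kcal/mol at ωB97M-V/def2-TZVP, 0.5 kcal/mol apart; with the median added 1.3 kcal/mol, 0.4 kcal/mol apart: within the allowance. This step is one of the 87 steps counted.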